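Read as drawn, `O=[C:9](O)[NH2:6].C=[CH2:4]>>O=[CH:9]O.C=[CH:4][NH2:6]` places a carbonyl oxygen and a hydroxyl group on the reacting carbon C9, alongside the amino nitrogen N6, while the reacting carbon C4 bears one hydrogen besides H4 and a double bond to a methylene end. A class here gathers steps in which the same bonds change; in this step a carbon-hydrogen bond forms, a carbon-nitrogen bond forms, a carbon-hydrogen bond breaks and a carbon-nitrogen bond breaks; its fellow members are steps that start from two molecules, from a public data set, recomputed here. Membership goes by the changing bonds and by which of them share an atom, not by what else the molecules bear; the largest member has 9 non-hydrogen atoms.

The molecule that holds C9 is carbamic acid, and its nitrogen N6 bears two hydrogens and a single bond to C9. The other molecule is ethylene, which carries hydrogens alone on its two carbons, so C4 and its neighbour are told apart by the labels and by nothing else. As drawn, C9 bears no hydrogen, N6 has no bond to either ethylene carbon, and no atom in the four species carries a formal charge. Two bonds form and two break, and the four changes fall into two pairs. For the nitrogen, C9-N6 breaks and N6-C4 forms. For the hydrogen, C4-H4 breaks and C9-H4 forms. Each reacting atom belongs to two of these changing bonds, and at the saddle point C9, N6, C4 and H4 make up a ring of four atoms. What is new in the products is a hydrogen on C9, which now makes formic acid, and an amino group on C4, which now makes vinylamine.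

The two barriers are taken from the separated molecules; one level serves throughout, B3LYP-D3(BJ)/def2-SVP, for geometries and harmonic frequencies too; free energies are for ideal gases at 1 atm each, 298.15 K; in this class two molecules meet at the saddle point. The Gibbs free energy of activation is the electronic barrier plus the changes in zero-point energy and thermal enthalpy, plus the entropy term, which is minus the temperature times the change in entropy. This step's barrier goes from 85.3 kcal/mol in electronic energy to 95.7 kcal/mol in free energy: by +10.4 kcal/mol. Taken alone the entropy term amounts to +12.3 kcal/mol; joining two freely moving molecules into one unit at the saddle point trades translation and rotation for vibration. 60 steps of the class are counted: their median correction is +11.3 kcal/mol, and four of five run from +8.1 kcal/mol to +12.3 kcal/mol; this step's correction lies inside that range. An estimate for a further step of the class: its electronic barrier and 11.3 kcal/mol on top, give or take 3.2 kcal/mol; at least four counted steps in five bear that out. 85.3 kcal/mol plus 11.3 kcal/mol makes 96.6 kcal/mol; computed: 95.7 kcal/mol; the gap, 0.9 kcal/mol, lies inside the margin. On the same geometries the more reliable ωB97M-V/def2-TZVP gives this step an electronic barrier of 92.8 kcal/mol.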